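Let us start with what the board shows. On the left stands `CCC[CH2:2][C:5](=O)[N-:1][Br:7]`: a propyl tail leads into the methylene carbon C2, C2 is bonded to the carbonyl carbon C5, and C5 also carries N1. N1 bears the formal negative charge, and its other substituent is the bromine Br7. The atoms C2, C5, N1 and Br7 are linked in that sequence.

The whole step as drawn is `CCC[CH2:2][C:5](=O)[N-:1][Br:7]>>CCC[CH2:2][N:1]=[C:5]=O.[Br-:7]`.

The step drawn here, read from left to right, is a Hofmann rearrangement of an N-haloamide anion to an isocyanate and a halide ion.

On the right we have `CCC[CH2:2][N:1]=[C:5]=O` and `[Br-:7]`. C2 now sits on N1, N1 stays bonded to C5, the oxygen stays on C5, and the bromine stands alone with the negative charge on it. Reading the two sides against each other, C2-N1 forms, C2-C5 breaks and N1-Br7 breaks. In the same comparison C5-N1 rises to a double bond. The propyl tail on C2 is drawn alike on both sides. What we cannot read off the drawing is where the transition state lies, how high it stands, and in what sequence these bonds change.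

We need our terms for that. Unless something else is named, an energy here is an electronic energy at B3LYP-D3(BJ)/ma-def2-SVP (with p functions on hydrogen) in a conductor-like polarizable continuum model of water, and a barrier is counted from the minimum at the reactant end of the path; the geometries were optimised in that medium too. By bond order is meant the Wiberg bond order in the IAO basis, by charge the IAO charge.

We look at N1, with C2 and Br7 around it, on the calculated path, where 1% into the stretch of the path in which the bonds change, the electronic energy at B3LYP-D3(BJ)/ma-def2-SVP (with p functions on hydrogen) in a conductor-like polarizable continuum model of water stands at 5.3 kcal/mol above the minimum at the reactant end of the path; C2-N1 is 2.34 Å long (bond order 0.04), C2-C5 is 1.57 Å long (0.89), N1-Br7 is 2.16 Å long (0.82).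

Where does the transition state lie? The transition state comes at 42% of the stretch of the path in which the bonds change. How far have the bond changes come there? Judged by how far the bond changes have come at the transition state, 45% on average (under 40% early, over 60% late), the transition state is central; the per cent of the stretch says where it lies on the way, which is another measure.

And how high does the transition state stand? The calculation finds a 15.5 kcal/mol barrier in electronic energy above the minimum at the reactant end of the path at B3LYP-D3(BJ)/ma-def2-SVP (with p functions on hydrogen) in a conductor-like polarizable continuum model of water. Beside it the calculation sets an 18.2 kcal/mol barrier in electronic energy above the minimum at the reactant end of the path at ωB97M-V/def2-TZVP//B3LYP-D3(BJ)/ma-def2-SVP (with p functions on hydrogen) in a conductor-like polarizable continuum model of water.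

The path runs in one stage.

Within that stage, do the bonds change together or one after the other? Along the path N1-Br7 changes before C2-N1. And where does each bond reach the middle of its change? N1-Br7 reaches half of its change at 34% of the stretch of the path in which the bonds change, C2-C5 reaches half of its change at 47% of that stretch, and C2-N1 reaches half of its change at 57% of that stretch.

Then we look at C2, with its bonds to N1 and C5, and at N1-Br7 once more, where 51% into the stretch of the path in which the bonds change, the electronic energy at B3LYP-D3(BJ)/ma-def2-SVP (with p functions on hydrogen) in a conductor-like polarizable continuum model of water stands at 13.2 kcal/mol above the minimum at the reactant end of the path; C2-N1 is 1.99 Å long (bond order 0.43), C2-C5 is 1.82 Å long (0.41), N1-Br7 is 2.72 Å long (0.12).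

At 51% of that stretch the path is not yet at its end: the energy there lies 56.6 kcal/mol above the minimum at the product end of the path. Computed for the step as drawn, we have a reaction energy in electronic energy between the minima at the two ends of the path at B3LYP-D3(BJ)/ma-def2-SVP (with p functions on hydrogen) in a conductor-like polarizable continuum model of water that comes to -43.4 kcal/mol.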